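Bonds to make, by label, reading `COC(=O)[c:3]1o[cH:8][cH:2][cH:1]1.FC[CH:9]=[O:6]>>COC(=O)[C@:3]12O[C@H:8]([CH:2]=[CH:1]1)[O:6][C@@H:9]2CF`: C3-C9 and C8-O6. Two bonds form, none breaks.

Now the structures. The ring of `COC(=O)[c:3]1[cH:1][cH:2][cH:8]o1` has five atoms: C3, C1, C2, C8 and one oxygen. The ester group stands on C3, and C8 carries hydrogen. The partner, `[O:6]=[CH:9]CF`, is an aldehyde: C9 is doubly bonded to O6 and carries a fluoromethyl group. The two ring carbons on either side of the ring oxygen are C3 and C8, so these are the atoms that get new partners: C3 takes C9, and C8 takes O6. C9-O6 drops to a single bond. C3-C1 drops to a single bond, and so does C2-C8. C1-C2 rises to a double bond. In the product, `COC(=O)[C@:3]12[CH:1]=[CH:2][C@H:8]([O:6][C@@H:9]1CF)O2`, the old ring oxygen bridges C3 and C8, the ester group is still on C3, and the fluoromethyl group is still on C9.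

The step drawn here, read from left to right, is a hetero-Diels-Alder reaction of a diene with a heterodienophile.

At the saddle point the reacting atoms form a ring of six atoms, and the shape is endo. The saddle point and the minima on both sides were optimised at B3LYP-D3(BJ)/def2-SVP. Every other level here is a single point on those geometries.

Open questions for later me: how high is the barrier at the geometry's own level? What does each of the other levels give? How far does each value sit from the first one?

For these notes, energies are given in electronic energy at B3LYP-D3(BJ)/def2-SVP in the gas phase and a barrier is counted from the separated molecules, unless something else is named. The optimised saddle point has a barrier of 20.7 kcal/mol above the separated molecules, in electronic energy at B3LYP-D3(BJ)/def2-SVP in the gas phase. A change of basis set alone gives a barrier of 20.2 kcal/mol above the separated molecules, in electronic energy at B3LYP-D3(BJ)/6-31G(d)//B3LYP-D3(BJ)/def2-SVP in the gas phase. With another functional and another basis set, on the same geometries, the calculation has a barrier of 22.0 kcal/mol above the separated molecules, in electronic energy at M06-2X/6-311+G(d,p)//B3LYP-D3(BJ)/def2-SVP in the gas phase. Back on the basis set of the geometry, with a third functional, the calculation arrives at a barrier of 21.6 kcal/mol above the separated molecules, in electronic energy at ωB97X-D/def2-SVP//B3LYP-D3(BJ)/def2-SVP in the gas phase.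

Next, the two ends of the path, in the same order of levels. The geometry's own level comes with a reaction energy that comes to 6.8 kcal/mol between the separate, relaxed molecules of the two sides, in electronic energy at B3LYP-D3(BJ)/def2-SVP in the gas phase. The change of basis set gives a reaction energy that comes to 5.7 kcal/mol between the separate, relaxed molecules of the two sides, in electronic energy at B3LYP-D3(BJ)/6-31G(d)//B3LYP-D3(BJ)/def2-SVP in the gas phase. The second functional has a reaction energy that comes to 3.3 kcal/mol between the separate, relaxed molecules of the two sides, in electronic energy at M06-2X/6-311+G(d,p)//B3LYP-D3(BJ)/def2-SVP in the gas phase. The third one has a reaction energy that comes to 2.4 kcal/mol between the separate, relaxed molecules of the two sides, in electronic energy at ωB97X-D/def2-SVP//B3LYP-D3(BJ)/def2-SVP in the gas phase.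

Now each barrier against the geometry's own level, keeping that order. Take the basis-set swap: from B3LYP-D3(BJ)/def2-SVP to B3LYP-D3(BJ)/6-31G(d)//B3LYP-D3(BJ)/def2-SVP the barrier, counted from the separated molecules, moves by 0.5 kcal/mol: the two values count as about the same; both barriers are in electronic energy in the gas phase. For the next level, from B3LYP-D3(BJ)/def2-SVP to M06-2X/6-311+G(d,p)//B3LYP-D3(BJ)/def2-SVP the barrier, counted from the separated molecules, rises by 1.3 kcal/mol; both barriers are in electronic energy in the gas phase. And for the remaining one, from B3LYP-D3(BJ)/def2-SVP to ωB97X-D/def2-SVP//B3LYP-D3(BJ)/def2-SVP the barrier, counted from the separated molecules, moves by 0.9 kcal/mol: the two values count as about the same; both barriers are in electronic energy in the gas phase.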